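The forecaster saw the reactant and the two products as drawn, the list of bonds that change, the level and the medium; it saw nothing of what the calculation would return. The reaction as drawn is `N/[N:4]=[CH:9]\N[CH2:8][CH:7]=[O:5]>>[O+:5]#[C-:7].N[NH:4][CH:9]1N[CH2:8]1`. The reactant is a short open chain. C7 is an aldehyde carbon carrying H7 and O5, and it is joined to the methylene carbon C8. C8 stands on an amine nitrogen, and that same nitrogen bears C9. C9 has a double bond to N4, and N4 carries an amino group. Two bonds form, N4-H7 and C8-C9, and two break, C7-H7 and C8-C7. C9-N4 drops to a single bond, and C7-O5 rises to a triple bond. One product is carbon monoxide, made of C7 and O5. The other holds a three-membered ring of C8, C9 and the amine nitrogen, with N4 now bearing the former H7.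

The forecaster reasoned that four bonds changing at once would force the electrons through a twisted cyclic array. It argued that no well-aligned pericyclic arrangement would be available. It judged the C7-H7 bond to be strong. Decarbonylation of an aldehyde should be hard in itself, and landing the hydrogen on a remote nitrogen as a small ring closes should add to the cost. For the geometry, the forecaster reasoned that C8-C7 would have to be largely broken before C8 could rehybridize toward C9. It argued that C8-C9 would need to contract only as far as partial bonding because both carbons hung on the same nitrogen. The forecaster assumed that the step would probably run uphill. It concluded that the breaking bond and the ring bond would both have passed the midpoint, and that the transition state would be late.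

The calculation locates a saddle point with a single imaginary frequency of 1267i cm-1, and the path has a single stage. C7-H7 makes up 55% of the stretching of the four forming and breaking bonds in the imaginary mode, and N4-H7 makes up 43% of the stretching of the four forming and breaking bonds in the imaginary mode. For the two carbon-carbon bonds, C8-C9 makes up 1% of the stretching of the four forming and breaking bonds in the imaginary mode, and C8-C7 makes up 1% of the stretching of the four forming and breaking bonds in the imaginary mode.

The geometry can now be followed bond by bond. The chain starts with C8-C7 measuring 1.53 Å at the reactant end of the path, and the transition state has C8-C7 measuring 2.09 Å at the transition state. The forecast of 2.10 Å for C8-C7 came out 0.01 Å too long, which counts as a hit. The ring ends with C8-C9 measuring 1.49 Å at the product end of the path, and the transition state has C8-C9 measuring 1.98 Å at the transition state. The forecast of 2.00 Å for C8-C9 came out 0.02 Å too long, which counts as a hit. H7 sits on C7 with C7-H7 measuring 1.12 Å at the reactant end of the path. The transition state places it between C7 and N4, with C7-H7 measuring 1.50 Å at the transition state and N4-H7 measuring 1.24 Å. The path closes on N4-H7 measuring 1.02 Å at the product end of the path.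

Geometry leaves open how far each bond has travelled. Bond orders are Wiberg bond orders in the IAO basis and charges are IAO charges, at B3LYP-D3(BJ)/def2-SVP. The bond order of N4-H7 at the transition state, 0.49, is larger than that of C8-C9, 0.35, and the bond order of C8-C7 at the transition state, 0.47, is larger than that of C7-H7, 0.39. The two remaining bonds on the list carry a bond order of 2.19 for C7-O5 at the transition state and a bond order of 1.42 for C9-N4. The atom in transit shows 0.09 e on H7 at the reactant end of the path and then 0.18 e on H7 at the transition state. The aldehyde carbon shows 0.26 e on C7 at the reactant end of the path and then 0.11 e on C7 at the transition state. In terms of progress, N4-H7 has covered 55% of the way to its product bond order, and C7-H7 has covered 57% of the way to its product bond order. For the carbon skeleton, C8-C9 has covered 37% of the way to its product bond order, and C8-C7 has covered 51% of the way to its product bond order. By this measure, the guess that the ring bond C8-C9 would have passed the midpoint does not hold. At the transition state, C7-H7 and N4-H7 are about equally far along, and at the transition state, C8-C9 is less advanced than C7-H7. On average the four forming and breaking bonds stand at 50% of their change in bond order at the transition state, with a synchronicity of 0.91 at the transition state. The blind forecast that the transition state would be late does not hold: this is a central transition state.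

The energy of the step comes next. The level is ωB97M-V/def2-TZVP//B3LYP-D3(BJ)/def2-SVP in the gas phase and the energies are given in electronic energy, unless something else is named; a barrier is counted from the minimum at the reactant end of the path. The step has a reaction energy in electronic energy between the minima at the two ends of the path at ωB97M-V/def2-TZVP//B3LYP-D3(BJ)/def2-SVP in the gas phase that comes to 20.8 kcal/mol. Keeping the structures of the saddle point and of the minima on both sides as B3LYP-D3(BJ)/def2-SVP gave them, the barrier in electronic energy above the minimum at the reactant end of the path in the gas phase is 79.2 kcal/mol at B3LYP-D3(BJ)/def2-SVP, 79.1 kcal/mol at M06-2X/def2-TZVP and 80.2 kcal/mol at ωB97M-V/def2-TZVP. The blind forecast of 65.0 kcal/mol for the barrier in electronic energy above the minimum at the reactant end of the path at ωB97M-V/def2-TZVP//B3LYP-D3(BJ)/def2-SVP in the gas phase came out 15.2 kcal/mol too low.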